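`C[C:8]1=[N+:2]([O-:4])CCC1.C/[CH:1]=[CH:6]/C=O>>C[C@@:8]12CCC[N:2]1[O:4][C@H:1](C)[C@H:6]2C=O`

`C[C:8]1=[N+:2]([O-:4])CCC1.C/[CH:1]=[CH:6]/[N+](=O)[O-]>>C[C@:8]12CCC[N:2]1[O:4][C@@H:1](C)[C@@H:6]2[N+](=O)[O-]`

The two reactions drawn here belong to one class: read from left to right, each is a 1,3-dipolar cycloaddition of a nitrone to an alkene.

The single change between the two structures is the group on C6: a formyl group in the formyl member, a nitro group in the nitro member. C6 is itself a reacting atom, one that gains a bond, and the varied group sits directly on it, joined through its carbon in the formyl member and through its nitrogen in the nitro member. The nitrone is the same in both members, a cyclic one with a five-membered ring. That ring holds N2, C8 and three methylene groups; C8 carries a methyl group and a double bond to N2, and N2, with a formal positive charge, carries O4, with a formal negative charge. In each alkene a trans double bond joins C1 and C6, and C1 carries a methyl group. In both reactions C8-C6 forms and O4-C1 forms; C8-N2 drops to a single bond and C6-C1 drops to a single bond. Each product is a bicycle of two five-membered rings that share one bond. The shared bond is C8-N2, and the new ring runs through N2, O4, C1, C6 and C8, with the varied group still on C6.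

The geometries come from the gas phase for both media; the two barriers have the same kind of zero: the separated molecules; gaps of 1.0 kcal/mol or less are left uncalled; electronic energy and the level B3LYP-D3(BJ)/def2-SVP apply to every barrier here.

In the gas phase the barrier is 5.5 kcal/mol for the formyl member and 2.5 kcal/mol for the nitro member: the two lie 3.0 kcal/mol apart, and the nitro member has the lower barrier.

For the formyl member the barrier in a conductor-like polarizable continuum model of acetonitrile is 8.9 kcal/mol, for the nitro member it is 5.1 kcal/mol; between the two lies a gap of 3.8 kcal/mol, the nitro member being the lower.

From the gas phase to the conductor-like model of acetonitrile the formyl member's barrier moves by +3.4 kcal/mol and the nitro member's by +2.6 kcal/mol; the gap, the nitro member's barrier less the formyl member's, goes from -3.0 kcal/mol to -3.8 kcal/mol: a move of 0.8 kcal/mol.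

Among 211 counted pairs that 286 reactions of the class form, the sizes of the moves have these medians: 3.0 kcal/mol for a barrier, 0.5 kcal/mol for a gap; for eight of ten gaps the move is 1.0 kcal/mol or less; among the 136 pairs with a called gap in the gas phase the order is the same in the conductor-like model of acetonitrile for 115, the other way round for 2 and too close to call for 19; the count takes in this pair too.

For a further pair of this class, the gap in the gas phase stands for the gap in the conductor-like model of acetonitrile, give or take 1.0 kcal/mol in eight cases of ten; a barrier by itself moves by 3.0 kcal/mol in the median, at least twice as far as a gap (0.5 kcal/mol); what is counted is what the change of medium does to a pair's gap, not the error of the continuum model.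

This pair's own move of the gap, 0.8 kcal/mol, lies within the 1.0 kcal/mol that covers eight cases of ten; the order of the two holds, with the nitro member the lower in the gas phase as in the conductor-like model of acetonitrile.

How often such an estimate holds was counted on some computed cases of the class; for further cases it may hold less often.

Each member's transition state is the exo one; the endo paths are not compared here.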